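One group is swapped and nothing else: the alkyne `C#CCOC(F)(F)F` carries a trifluoromethoxy group on its methylene carbon, and the alkyne `C#CCC(F)(F)F` carries a trifluoromethyl group on that same carbon. The azide `[N-]=[N+]=Nc1cccc(F)c1` is common to both reactions. The reaction of the trifluoromethoxy member is drawn as `Fc1cccc([N:6]=[N+:7]=[N-:9])c1.FC(F)(F)OC[C:3]#[CH:1]>>Fc1cccc(-[n:6]2[n:7][n:9][c:3](COC(F)(F)F)[cH:1]2)c1`, and the trifluoromethyl member differs from it in that one group alone. Reading the labels, N6-C1 forms at the terminal carbon and N9-C3 forms at the inner carbon. The product holds a five-membered ring of three nitrogens and two carbons. The varied group stands on the methylene carbon, and the methylene carbon stands on C3, an atom that gains a bond. The group is thus one carbon removed from C3.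

What has to be known, then? Does a change placed off the reacting atoms reach the barrier at all? If it does, can the effect be seen at the bond on C3, at the bond on C1, or at neither?

Any energy needs its terms stated: unless the sentence names something else, read every energy as electronic energy at ωB97M-V/def2-TZVP on geometries from B3LYP-D3(BJ)/def2-SVP in the gas phase and every barrier as measured from the separated molecules. In the calculation, from the trifluoromethoxy member to the trifluoromethyl member the barrier in electronic energy above the separated molecules at ωB97M-V/def2-TZVP//B3LYP-D3(BJ)/def2-SVP in the gas phase goes up by 1.3 kcal/mol, from 18.1 kcal/mol to 19.4 kcal/mol.

A barrier alone says nothing about where in the structures the two members part, and each transition state has to be inspected in turn. For what comes next, charges are IAO charges and bond orders are Wiberg bond orders in the IAO basis, at B3LYP-D3(BJ)/def2-SVP. Which bonds deserve the closest look? N9-C3 stands on the atom that bears the substituted methylene, and N6-C1 stands at the terminal carbon. How long is each in the trifluoromethoxy member? N6-C1 at the transition state of the trifluoromethoxy member, 2.19 Å, and N9-C3, 2.17 Å, are about the same. And in the trifluoromethyl member? N9-C3 at the transition state of the trifluoromethyl member, 2.15 Å, is shorter than N6-C1, 2.20 Å.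

Length is one measure, and progress along the bond is another, so how far has each bond come? N9-C3 and N6-C1 are about equally far along at the transition state of the trifluoromethoxy member. For the second member the same question has this answer: at the transition state of the trifluoromethyl member, N9-C3 and N6-C1 are about equally far along. Where on the path does the saddle point stand? The transition state is early in both members.

Do the reacting atoms tell the two members apart? Read across the pair, the two members are about the same in the N6-C1 distance, the N9-C3 distance, the charge on N6, the charge on N9, the charge on C1 and the charge on C3, all at the transition state.

Where does each step end? The reaction energy in electronic energy between the separate, relaxed molecules of the two sides at ωB97M-V/def2-TZVP//B3LYP-D3(BJ)/def2-SVP in the gas phase for the trifluoromethoxy member, -74.3 kcal/mol, and that for the trifluoromethyl member, -73.3 kcal/mol, are about the same.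

Does the gap between the barriers hang on the method used? The barrier in electronic energy above the separated molecules at B3LYP-D3(BJ)/def2-SVP in the gas phase for the trifluoromethyl member, 13.7 kcal/mol, is higher than that for the trifluoromethoxy member, 12.3 kcal/mol.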